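`C/[N+:9]([CH2-:2])=[CH:8]\C#N.C/[CH:3]=[CH:5]/[N+](=O)[O-]`

Start with the bonds C8-C3, C2-C5 and C3-C5, and read them off the reaction as drawn: `C/[N+:9]([CH2-:2])=[CH:8]\C#N.C/[CH:3]=[CH:5]/[N+](=O)[O-]>>C[N:9]1[CH2:2][C@H:5]([N+](=O)[O-])[C@@H:3](C)[C@H:8]1C#N`. The step drawn here, read from left to right, is a 1,3-dipolar cycloaddition of an azomethine ylide to an alkene. What is the ylide here? It is `C/[N+:9]([CH2-:2])=[CH:8]\C#N`, whose N9 carries a formal plus charge and three groups: a methyl group, the methylene end C2 with a formal minus charge, and C8, joined to N9 by a double bond and bearing one hydrogen and a cyano group. And the alkene? It is `C/[CH:3]=[CH:5]/[N+](=O)[O-]`, where C3 bears a methyl group, C5 bears a nitro group, and each has one hydrogen. What do you find on the product side? You find `C[N:9]1[CH2:2][C@H:5]([N+](=O)[O-])[C@@H:3](C)[C@H:8]1C#N`, a five-membered ring of four carbons and one nitrogen. C8-C3 forms between the carbon with the cyano group and the carbon with the methyl group, and C2-C5 forms between the methylene end and the carbon with the nitro group. C3-C5 drops to a single bond. The double bond drawn at C8 is gone as well, and N9 bears three single bonds. Neither C2 nor N9 carries a formal charge in the product. C3, C5 and C8 are stereocentres as drawn.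

Both levels are run on one set of geometries, from B3LYP-D3(BJ)/def2-SVP; all energies are electronic energies in the gas phase; each reaction energy is taken between the separate, relaxed molecules of the two sides. For this step the calculation gives a reaction energy of -60.2 kcal/mol at M06-2X/def2-TZVP and of -65.1 kcal/mol at ωB97M-V/def2-TZVP; that is a shift of -4.9 kcal/mol. For this class (449 counted steps), the median shift is -4.5 kcal/mol, with eight of ten between -5.3 kcal/mol and -3.6 kcal/mol; this step is among those counted and lies inside that span. Given a further step of the class, its reaction energy at M06-2X/def2-TZVP less 4.5 kcal/mol stands for the one at ωB97M-V/def2-TZVP, with a margin of 0.9 kcal/mol, that span's farthest reach from its median; what the margin covers is the shift's spread among the counted steps, not the error of either level. On this step: -60.2 kcal/mol less 4.5 kcal/mol gives -64.7 kcal/mol; the value computed at ωB97M-V/def2-TZVP is -65.1 kcal/mol, 0.4 kcal/mol away, inside the margin.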